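`Clc1ccc([C:8]#[N+:9][S-:6])cc1.C[C:2]#[C:1]CO`

Two bonds have to be made, C8-C1 and S6-C2, and on the drawing none has to be broken. Here is the reaction as drawn: `Clc1ccc([C:8]#[N+:9][S-:6])cc1.C[C:2]#[C:1]CO>>C[c:2]1[s:6][n:9][c:8](-c2ccc(Cl)cc2)[c:1]1CO`. As drawn, from left to right, this step is a 1,3-dipolar cycloaddition of a nitrile sulfide to an alkyne.

The nitrile sulfide is a chain of three atoms, C8, N9 and S6. C8 carries the chlorinated benzene ring and is tied to N9 by a triple bond. N9 bears a formal plus charge, S6 a formal minus charge, and S6 sits on N9 by a single bond. The alkyne has a triple bond between C1 and C2. C2 carries a methyl group and C1 a hydroxymethyl group, so the two ends differ. The drawing joins S6 to C2 and C8 to C1. That places the methyl group beside sulfur and the hydroxymethyl group beside the carbon that bears the benzene ring. The product holds a five-membered ring of three carbons, one nitrogen and one sulfur, with the nitrogen bonded to the sulfur. C8-N9 and C1-C2 are triple bonds on the left of the arrow, and both stand inside that ring on the right.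

What I want from the calculation is plain: how high the climb is, where its top lies, and what C8-C1 and S6-C2 look like there. What follows is electronic energy at B3LYP-D3(BJ)/def2-SVP in the gas phase wherever nothing else is named, with each barrier counted from the complex of the two partners. The charges are IAO charges and the bond orders are of Wiberg's kind, in the IAO basis.

How high is the climb from the complex to the transition state? The calculation puts it at a 16.6 kcal/mol barrier in electronic energy above the complex of the two partners at B3LYP-D3(BJ)/def2-SVP in the gas phase. Run again with a second method, the climb comes out as an 18.7 kcal/mol barrier in electronic energy above the complex of the two partners at ωB97M-V/def2-TZVP//B3LYP-D3(BJ)/def2-SVP in the gas phase.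

Where on the path does that transition state lie? The transition state lies at 23% of the stretch of the path in which the bonds change. The two distances to read at that spot are C8-C1 and S6-C2. 23% into the stretch of the path in which the bonds change, the electronic energy at B3LYP-D3(BJ)/def2-SVP in the gas phase stands at 16.6 kcal/mol above the complex of the two partners; C8-C1 is 2.31 Å long (bond order 0.23), S6-C2 is 2.71 Å long (0.23).

How far have C8-C1 and S6-C2 come at this point? The two forming bonds have made 19% of their change in bond order at the transition state, on average: by that measure (under 40% early, over 60% late) it is early; where it lies on the way, in per cent of the stretch, is another measure. Along the path the bonds change in one stage.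

What do C8-C1 and S6-C2 look like further along the path? 75% into the stretch of the path in which the bonds change, the electronic energy at B3LYP-D3(BJ)/def2-SVP in the gas phase stands at 31.6 kcal/mol below the complex of the two partners; C8-C1 is 1.56 Å long (bond order 1.05), S6-C2 is 2.14 Å long (0.92). At 75% of that stretch the path is not yet at its end: the energy there lies 38.1 kcal/mol above the minimum at the product end of the path. For the step as a whole, the calculation gives a -69.7 kcal/mol reaction energy in electronic energy between the minima at the two ends of the path at B3LYP-D3(BJ)/def2-SVP in the gas phase. With the geometries unchanged, a better level, ωB97M-V/def2-TZVP, gives this step a reaction energy of -78.0 kcal/mol.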